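On the board we have `C/[N:1]=[N+:6](\C)[N-:2]C(=O)C(F)(F)F.C1CC1[C:3]#[CH:5]>>C[N:1]1[N:6](C)[N:2](C(=O)C(F)(F)F)[C:3](C2CC2)=[CH:5]1`, and we start with what sits on the reacting atoms. N1 carries a methyl group. N6, in the middle of the chain, carries a second methyl group and a formal positive charge. N2 carries a formal negative charge and the trifluoroacetyl group. On the alkyne, C3 bears the cyclopropyl ring, and C5 is the terminal carbon with its hydrogen.

The step drawn here, read from left to right, is a 1,3-dipolar cycloaddition of an azimine to an alkyne.

Reading the drawing from left to right, we see that N1-C5 forms and N2-C3 forms. N1-N6 drops to a single bond. C5-C3 is drawn triple on the left and double on the right. The product has a five-membered ring.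

The forecaster reasoned that the dipole was a high-energy species with a weak, polarized nitrogen-nitrogen pi bond. It argued that the distortion needed to reach the transition state should be modest. For the overall step, the forecaster reasoned that two strong carbon-nitrogen bonds would be gained at the cost of two weaker pi bonds. It expected the loss of the charge-separated dipole to favour the product as well. The forecaster concluded that the reaction should be downhill.

Now we need a convention: barriers are counted from the separated molecules; unless something else is named they are given in electronic energy, in the gas phase, at ωB97M-V/def2-TZVP//B3LYP-D3(BJ)/def2-SVP. The calculation finds a barrier of 12.3 kcal/mol in electronic energy above the separated molecules at ωB97M-V/def2-TZVP//B3LYP-D3(BJ)/def2-SVP in the gas phase. On the height of this pass, the blind forecast of 18.0 kcal/mol for the barrier in electronic energy above the separated molecules at ωB97M-V/def2-TZVP//B3LYP-D3(BJ)/def2-SVP in the gas phase came out 5.7 kcal/mol too high.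

Let us now walk through the kinds of energy, one at a time. Next comes a barrier of 13.2 kcal/mol in electronic energy with zero-point energy above the separated molecules at ωB97M-V/def2-TZVP//B3LYP-D3(BJ)/def2-SVP in the gas phase. We go on to a barrier of 12.7 kcal/mol in enthalpy above the separated molecules at ωB97M-V/def2-TZVP//B3LYP-D3(BJ)/def2-SVP in the gas phase.

The quantity that enters a rate constant comes next: the height of the pass at a given temperature and pressure. For this step we write a barrier of 26.6 kcal/mol in free energy (harmonic, 1 atm) above the separated molecules at ωB97M-V/def2-TZVP//B3LYP-D3(BJ)/def2-SVP in the gas phase. Going from electronic energy to free energy (harmonic, 1 atm) at B3LYP-D3(BJ)/def2-SVP in the gas phase raises the barrier, counted from the separated molecules, by 14.2 kcal/mol. The treatment of the low modes after Grimme gives a barrier of 27.0 kcal/mol in free energy (low modes after Grimme, 1 atm) above the separated molecules at ωB97M-V/def2-TZVP//B3LYP-D3(BJ)/def2-SVP in the gas phase. Returning to the harmonic treatment with the other standard state, we have a barrier of 24.7 kcal/mol in free energy (harmonic, 1 M) above the separated molecules at ωB97M-V/def2-TZVP//B3LYP-D3(BJ)/def2-SVP in the gas phase. The Grimme treatment with that standard state gives a barrier of 25.1 kcal/mol in free energy (low modes after Grimme, 1 M) above the separated molecules at ωB97M-V/def2-TZVP//B3LYP-D3(BJ)/def2-SVP in the gas phase.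

Now we turn to where the step leads. The step has a reaction energy of -62.0 kcal/mol in electronic energy between the separate, relaxed molecules of the two sides at ωB97M-V/def2-TZVP//B3LYP-D3(BJ)/def2-SVP in the gas phase. We also note a reaction energy of -48.2 kcal/mol in electronic energy between the minima at the two ends of the path at ωB97M-V/def2-TZVP//B3LYP-D3(BJ)/def2-SVP in the gas phase. We then write down a reaction energy of -48.2 kcal/mol in electronic energy between the minima at the two ends of the path at B3LYP-D3(BJ)/def2-SVP in the gas phase. The blind forecast of -48.0 kcal/mol for the reaction energy in electronic energy between the separate, relaxed molecules of the two sides at ωB97M-V/def2-TZVP//B3LYP-D3(BJ)/def2-SVP in the gas phase came out 14.0 kcal/mol too high.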